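What does a forecaster think on first seeing this step, `COC(=O)[C@]1(OC(C)=O)C[C@@H:6]2[N:9]=[N:5][C@@:2]1(C)[N:7]=[N:3]2>>COC(=O)[C@]1(OC(C)=O)C[CH:6]=[N:9][N:5]=[C:2]1C.[N:3]#[N:7]`? The forecaster thought of the payoff: a stable diatomic should leave, and the ring left behind should gain conjugation.

As drawn, from left to right, this step is a retro-Diels-Alder loss of dinitrogen from the bicyclic adduct of an azine and an alkene.

Now read the drawing with me, the way you would at the board. You have two bridgehead carbons, C2 with its methyl group and C6 with its hydrogen. Three bridges join them: the two-nitrogen bridge N7-N3, the two-nitrogen bridge N9-N5, and a two-carbon bridge. The carbon of that last bridge bonded to C2 carries the ester group and the acetoxy group, and the other one is a plain methylene. Notice that N7 is bonded to C2 and N3 to C6, so exactly two carbon-nitrogen bonds hold that bridge in the cage. Likewise N5 sits on C2 and N9 on C6.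

Which bonds must go? C2-N7 and N3-C6 break, and N7-N3 leaves as dinitrogen, `N#N`. C2-N5 rises to a double bond, C6-N9 rises to a double bond, and N9-N5 drops to a single bond. What stays behind is the six-membered ring of `COC(=O)[C@]1(OC(C)=O)CC=NN=C1C`, with the methyl group, the ester group and the acetoxy group still in place.

How high a barrier should you reckon with? The forecaster reasoned that the barrier should be low because the double bond of the leaving unit would only have to tighten into a triple one. And the transition state? The forecaster judged that so strongly exothermic a step should have an early transition state resembling the reactant. It expected the two breaking bonds to be stretched only modestly beyond a normal single bond. The forecaster argued that the more substituted C2 should better carry any partial radical or cationic character, and it expected C2-N7 to be the longer of the two.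

Keep those thoughts in mind and open the calculation. Start with the geometry, since you can picture it. You begin from a C2-N7 distance of 1.49 Å at the reactant end of the path and an N3-C6 distance of 1.48 Å. Up at the top of the path you meet a C2-N7 distance of 1.83 Å at the transition state, and the forecast of 2.05 Å for C2-N7 came out 0.22 Å too long. The other breaking bond shows an N3-C6 distance of 1.79 Å, and the forecast of 1.90 Å for N3-C6 came out 0.11 Å too long, which counts as a hit.

Lengths are one scale and bond orders another: the bond orders are of Wiberg's kind, in the IAO basis and the charges are IAO charges, at B3LYP-D3(BJ)/def2-SVP. The two breaking bonds appear as C2-N7 with a bond order of 0.55 at the transition state and N3-C6 with a bond order of 0.59. In the ring you find C2-N5 with a bond order of 1.25, C6-N9 with a bond order of 1.26 and N9-N5 with a bond order of 1.56. The leaving unit has N7-N3 with a bond order of 2.34.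

Where does that place the saddle point along the way? C2-N7 stands at 42% of its change in bond order, and N3-C6 stands at 39% of its change in bond order. The two breaking bonds have made 41% of their change in bond order on average. The blind forecast that the transition state would be early does not hold: the transition state is central. The path has a single stage, and along the path C2-N7 and N3-C6 change together.

Now for the energies: what follows is enthalpy at ωB97M-V/def2-TZVP on geometries from B3LYP-D3(BJ)/def2-SVP in the gas phase wherever nothing else is named, with each barrier counted from the minimum at the reactant end of the path. Between the two ends of the path the calculation has a -38.9 kcal/mol reaction energy in enthalpy between the minima at the two ends of the path at ωB97M-V/def2-TZVP//B3LYP-D3(BJ)/def2-SVP in the gas phase.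

And the barrier, how high is it? On the geometries optimised at B3LYP-D3(BJ)/def2-SVP, the saddle point's and those of the minima on both sides, the barrier in enthalpy above the minimum at the reactant end of the path in the gas phase comes to 6.9 kcal/mol at B3LYP-D3(BJ)/def2-SVP, 5.5 kcal/mol at B3LYP-D3(BJ)/def2-TZVP, 9.4 kcal/mol at M06-2X/6-31G(d), 11.1 kcal/mol at ωB97X-D/def2-SVP and 9.7 kcal/mol at ωB97M-V/def2-TZVP. The blind forecast of 14.0 kcal/mol for the barrier in enthalpy above the minimum at the reactant end of the path at ωB97M-V/def2-TZVP//B3LYP-D3(BJ)/def2-SVP in the gas phase came out 4.3 kcal/mol too high.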